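The bonds that form and break are those of this step: `[CoH:5]<-1(<-[C-]#[O+])(<-[P:4](c2ccccc2)(c2ccccc2)c2ccccc2)(<-[C-]#[O+])<-[CH:3](=[CH2:1]1)CCCCCCCC#CC#CCO>>[Co:5](<-[C-]#[O+])([C@H:3](CCCCCCCC#CC#CCO)[CH3:1])(<-[P:4](c1ccccc1)(c1ccccc1)c1ccccc1)<-[C-]#[O+]`. C1-H5 forms, and Co5-H5 and Co5-C1 pass into an agostic contact. In kind, the step is an insertion of an alkene into a cobalt-hydrogen bond that gives the branched alkyl. The ligands on Co5 at the start include triphenylphosphine and two carbon monoxide ligands. Co5 also holds H5 and carries the alkene side-on through C1 and C3. The alkene carbon C3 bears a hydrocarbon chain that ends in a diyne and a primary alcohol, and that chain appears unchanged on both sides of the step. H5 is the atom that travels, and in the drawn end C3 holds Co5 and carries the methyl group built from C1 and the former H5. The neural network potential OrbMol v2 provided energies and geometries; OrbMol v2 aims to copy ωB97M-V/def2-TZVPD, and a small network trained at that level on like steps corrected geometries and energies alike.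

The drawing leaves several matters open. Where does P4 stand in relation to H5 at each end of the step? Has the alkene lined up with the bond from Co5 to H5 by the saddle point? How far has H5 travelled towards C1 at the saddle? Does the new methyl group keep any contact with Co5? What energy does the passage cost?

The surroundings of the metal come first. At the start P4 stands opposite H5 on Co5, and at the end it stands beside H5. Co5-P4 is 2.23 Å in the first minimum, 2.18 Å at the transition state and 2.18 Å in the second minimum. The alkene starts turned across the bond from Co5 to H5 and has not fully lined up at the saddle point. At the saddle point the angle C3-Co5-H5 comes to 86°. At the transition state the angle Co5-H5-C1 comes to 85°. The travel of H5 reads off a pair of distances. Co5-H5 goes from 1.46 Å through 1.49 Å in the transition structure to 1.74 Å. C1-H5 is 1.61 Å at the saddle and 1.17 Å in the second minimum. The alkene carbons and their contacts with the metal follow. Co5-C1 comes to 2.09 Å in the transition structure, against 2.07 Å in the first minimum and 2.20 Å in the second minimum. At the transition state Co5-C3 is 2.06 Å, in the second minimum 1.96 Å. C3-C1 is 1.39 Å in the first minimum, 1.41 Å in the transition structure and 1.50 Å in the second minimum. The end point carries one further feature. At the end H5 and C1 are held by Co5 in an agostic contact that is not drawn.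

The energies complete the walk. Barriers count from the starting minimum, as gas-phase electronic energy. This step carries a barrier that comes to 10.6 kcal/mol. A single starting conformer stands behind the barrier. The step ends 4.1 kcal/mol above its start. The second minimum faces a return barrier of 6.5 kcal/mol. One arrangement of the ligands was computed. No other reactive group of the molecule was examined. All three points were calculated as singlets. Electronic energies include no zero-point energy, and a hydrogen moves in this step. The calculation did not choose which carbon ends on cobalt; the drawing set it.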